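`C[N:4]=[N+:7]=[N-:1].Fc1c(F)c(F)c([C:9]#[CH:8])c(F)c1F>>C[n:4]1[n:7][n:1][c:9](-c2c(F)c(F)c(F)c(F)c2F)[cH:8]1`

`C[N:4]=[N+:7]=[N-:1].Fc1cc(F)cc([C:9]#[CH:8])c1>>C[n:4]1[n:7][n:1][c:9](-c2cc(F)cc(F)c2)[cH:8]1`

One class holds both reactions shown: taken from left to right as drawn, either one is a 1,3-dipolar cycloaddition of an azide to an alkyne.

The left-hand side of both reactions holds the same azide, a chain of three nitrogen atoms N4, N7 and N1 with a methyl group on N4, and beside it a terminal alkyne, whose C8 carries hydrogen and whose C9 carries an aryl ring. The azide is drawn with a positive formal charge on N7 and a negative one on N1. The right-hand side of each reaction is one neutral molecule, with a five-membered ring that runs N4, N7, N1, C9, C8 and closes on N4. Two bonds form, N4-C8 and N1-C9, and they are the same in both members. The triple bond between C8 and C9 is gone from the right-hand side, where C8-C9 is a ring bond. N4-N7 and N7-N1, drawn double on the left-hand side, are ring bonds on the right-hand side, and the formal charges on N7 and N1 are gone.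

The one group changed from member to member is the aryl ring. In the pentafluorophenyl member it is a pentafluorophenyl group, with fluorine on all five free ring carbons. In the 3,5-difluorophenyl member it is a 3,5-difluorophenyl group, with fluorine on two ring carbons and hydrogen on the other three. On each side this group stands directly on C9, an atom whose bonds change: on the left-hand side on an alkyne carbon, on the right-hand side on a ring carbon bonded to N1 and C8.

For both members the reaction energy is taken between the separate, relaxed molecules of the two sides, right-hand side less left-hand side; lower means further towards the negative; at 1.0 kcal/mol or less apart, two reaction energies are too close to call; only the kind of energy changes; level and medium stay B3LYP-D3(BJ)/def2-SVP and the gas phase; the structures of reactants and products were optimised once, at B3LYP-D3(BJ)/def2-SVP, and their harmonic frequencies come from that level too; each free energy is that of ideal gases at 1 atm and 298.15 K; both reactions join two molecules into one; the entropy lost with the free motion of two molecules enters only the free energy, with a plus sign.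

The reaction energies in electronic energy are -75.5 kcal/mol (the pentafluorophenyl member) and -76.9 kcal/mol (the 3,5-difluorophenyl member); the two differ by 1.4 kcal/mol, with the 3,5-difluorophenyl member the lower.

In free energy the pentafluorophenyl member shows a reaction energy of -58.3 kcal/mol, the 3,5-difluorophenyl member one of -59.4 kcal/mol; the difference comes to 1.1 kcal/mol, and the lower value belongs to the 3,5-difluorophenyl member.

Run the 3,5-difluorophenyl member's reaction forwards and the pentafluorophenyl member's backwards, on paper: the energy of that exchange is the 3,5-difluorophenyl member's reaction energy less the pentafluorophenyl member's.

On going from electronic energy to free energy the reaction energy of the pentafluorophenyl member shifts by +17.2 kcal/mol, the one of the 3,5-difluorophenyl member by +17.5 kcal/mol; with its sign, the difference is -1.4 kcal/mol before and -1.1 kcal/mol after the change, 0.3 kcal/mol apart.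

For this class the count runs over 420 pairs, which draw on 327 reactions: a reaction energy shifts by 18.2 kcal/mol in the median, a difference by 0.4 kcal/mol (sizes only); eight in ten differences change by 0.8 kcal/mol at most; a lower member is named in electronic energy in 264 pairs; in free energy that member stays lower in 225, gives way in none, and the call is too close in 39; that count includes this pair.

For one more pair from the class, the difference in electronic energy serves as the estimate in free energy, to within 0.8 kcal/mol eight times out of ten; the lower member stays the lower in 225 of 264 pairs that can be ranked; one reaction energy alone shifts by 18.2 kcal/mol in the median, at least double the 0.4 kcal/mol of a difference; the accuracy of the harmonic treatment is not what these counts test.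

This pair: a change of 0.3 kcal/mol in the difference, within the 0.8 kcal/mol that covers eight pairs in ten; the 3,5-difluorophenyl member stays the lower member, in electronic energy and in free energy.

How often such an estimate holds was counted on some computed cases of the class; for further cases it may hold less often.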